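In `CC(N)(C[CH:3](C)C)[C:2](=O)[OH:9]>>CC1(N)C[C:3](C)(C)[C:2]1=O.[OH2:9]` the bonds to be made are C3-C2 and O9-H3, and the bonds to be broken are C3-H3 and C2-O9. In this step a carbon-carbon bond forms, a hydrogen-oxygen bond forms, a carbon-hydrogen bond breaks and a carbon-oxygen bond breaks; the steps of its class, steps that start from one molecule, taken from two public data sets and computed anew, all share this pattern of bonds between the same elements. For the class it counts which bonds change and which of them share an atom, nothing else in the molecule; no member has more than 10 non-hydrogen atoms.

The single reactant, `C[CH:3](C)CC(C)(N)[C:2](=O)[OH:9]`, is a neutral amino acid with a main chain of five carbons. C2 is its carboxyl carbon: it carries a doubly bonded oxygen, the hydroxyl oxygen O9 and one further carbon. That further carbon is quaternary and unlabelled, and besides C2 it bears a methyl group, the amino group and a methylene group. The methylene group links it to C3, a tertiary carbon that bears two methyl groups and the hydrogen H3. Two carbons, the quaternary one and the methylene one, separate C3 from C2 in the chain. Each of the four atoms C2, C3, O9 and H3 stands in two of the four changing bonds. At the saddle point C3, H3, O9 and C2 form a ring of four atoms.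

The organic product, `C[C:3]1(C)CC(C)(N)[C:2]1=O`, is a cyclobutanone: the new C3-C2 bond closes a four-membered ring of C3, the methylene carbon, the quaternary carbon and C2. C2 is now a ketone carbon, and C3 now bears C2 where it bore H3. The second product, `[OH2:9]`, is water, made up of O9, the hydrogen it carried in the acid, and H3.

Gas phase, electronic energies, barriers from the minimum at the reactant end of the path; the geometries come from B3LYP-D3(BJ)/def2-SVP. This step's barrier reads 88.7 kcal/mol at M06-2X/def2-TZVP and 87.1 kcal/mol at ωB97M-V/def2-TZVP, a move by -1.6 kcal/mol. In its class, 37 steps computed alike, the same change comes to -2.6 kcal/mol in the median and to between -3.6 kcal/mol and -1.1 kcal/mol in eight of ten: this step lies inside that span. The rule to carry over to a next step of this class computed alike: barrier at M06-2X/def2-TZVP plus the class's median gives the barrier at ωB97M-V/def2-TZVP, within 1.5 kcal/mol for eight of ten or more of the steps counted. Left as it stands, this step's 88.7 kcal/mol at M06-2X/def2-TZVP lies 1.6 kcal/mol from its barrier at ωB97M-V/def2-TZVP; the sum with the median, 86.1 kcal/mol, is 1.0 kcal/mol off, within the allowance. This step is one of the 37 steps counted.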